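Two bonds are at issue in `n1c(sc2c1cccc2)CSc1n[c:6]([Cl:5])cc(C)n1.c1[n-:7]ccc1>>c1ccc2nc(sc2c1)CSc1nc(C)c[c:6](n1)-[n:7]1cccc1.[Cl-:5]`: C6-N7 forms and C6-Cl5 breaks. In kind, the step is an attack by an anionic nucleophile on an aromatic carbon that bears a halogen. What sits around the reacting atoms? C6 belongs to a six-membered ring with two nitrogens; it bears Cl5 and is bonded to one ring nitrogen and to a ring carbon that carries a hydrogen. That ring carbon is bonded in turn to the ring carbon with the methyl group. The ring nitrogen at C6 is bonded to the ring carbon that bears the sulfur, and the sulfur is joined through a methylene group to a fused ring system. N7 is the anionic atom of the five-membered ring of the pyrrolide.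

The drawing alone leaves open how the two bonds stand at the transition state. How far apart are C6 and N7 there, and has C6-Cl5 lengthened at all? The transition state shows lengths of 2.14 Å for C6-N7 and 1.76 Å for C6-Cl5 in the transition structure. Each length needs a reference. For C6-Cl5 the computation returns C6-Cl5 measuring 1.73 Å at the path's start, and for C6-N7 it has a C6-N7 length of 1.39 Å at the path's end.

What do the bond orders add to these lengths? Here GFN2-xTB provided both the charges and the Wiberg bond orders. The saddle point carries C6-N7 with a bond order of 0.31 in the transition state and C6-Cl5 with a bond order of 0.92. Which partner gives electrons? The pyrrolide has given up charge at the transition state, and the substrate has taken up charge at the saddle point.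

What remains is the energy. The zero is the two partners' complex, with gas-phase electronic energy, save where noted. Both geometries and energies stem from OrbMol v2 (a neural network potential). How high is the climb to this saddle point? The computation returns a barrier that comes to 3.7 kcal/mol. And where does the step finish? The computed answer is a reaction energy that comes to -37.8 kcal/mol from one end of the path to the other, with the products still together as one complex. The path was traced from a single starting conformer. The potential imitates ωB97M-V with def2-TZVPD. To agree with DFT on similar steps, the energy of the saddle point was lowered by three tenths of a kcal/mol.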